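`C/[C:2](N)=[N:6]\[CH2:7][OH:9]`

Notes on this step, groups at the reacting atoms to start: C2 carries a methyl and an amino group, C7 is a methylene carbon carrying the hydroxyl oxygen O9, and N6 links the two carbons, as drawn in `C/[C:2](N)=[N:6]\[CH2:7][OH:9]>>C[C:2](N)([N:6]=[CH2:7])[OH:9]`. In this step, as in every member of its class, a carbon-oxygen bond forms, a carbon-oxygen bond breaks, a carbon-nitrogen single bond becomes a double bond and a carbon-nitrogen double bond becomes a single bond; the members are steps that start from one molecule, all from a public data set and recomputed here. For the class it counts which bonds change and which of them share an atom, nothing else in the molecule; no member has more than 9 non-hydrogen atoms.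

The reactant is an open-chain amidine: C2 is double-bonded to N6 and single-bonded to the amino nitrogen, with C7 as the one substituent on N6. N6 bears no hydrogen, while the amino nitrogen bears two. O9 has one hydrogen, and C7 has two. In this step O9 changes carbons: C2-O9 forms and C7-O9 breaks. C2-N6 drops to a single bond, and C7-N6 rises to a double bond. At the saddle point the reacting atoms C2, N6, C7 and O9 make up a ring of four atoms. New in the product are the hydroxyl group on C2, which now has four single bonds to its substituents, and the double bond from N6 to C7, which leaves C7 as a terminal methylene.

In this class one molecule passes through the saddle point; its barriers here are measured from the minimum at the reactant end of the path, at B3LYP-D3(BJ)/def2-SVP, gas phase, on that level's own geometries and harmonic frequencies. No vibration is ever at rest; what all of them keep at absolute zero is the zero-point energy, and its change enters the barrier. -2.2 kcal/mol: that is the correction of this step, whose barrier is 58.7 kcal/mol in electronic energy and 56.5 kcal/mol with zero-point energy. Over 66 counted steps of the class: a median correction of -2.2 kcal/mol, -2.8 kcal/mol to -1.3 kcal/mol for four in five; this step's correction lies inside that range. Taking 2.2 kcal/mol off the electronic barrier of each of these steps gave the one with zero-point energy to within 0.9 kcal/mol in at least four cases in five: the margin to keep. Applied here the rule yields 56.5 kcal/mol, the calculation 56.5 kcal/mol; that leaves 0.0 kcal/mol, which is inside the margin.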